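Notes to self on a four-centre addition, forecast against calculation. What the forecaster could see: the two reactants `N[C:6](O)=[O:9]` and `C[O:2][CH:1](C)C`, the product `C[O:2][C@:6](N)(O)[O:9][CH:1](C)C`, and which bonds change. What it could not see: any length, bond order, charge or energy from the calculation.

Reading the drawings myself. In the reactants, C6 carries an amino group, a hydroxyl group and a double bond to O9. C1 is the carbon of the ether that bears two methyl groups, and it is bonded to O2, which also carries a methyl group. In the product O2-C6 is a new bond and C1-O9 is a new bond. C1-O2 breaks. C6-O9 drops to a single bond. The product is one molecule, with four single bonds at C6. The reacting atoms C1, O2, C6 and O9 form a ring of four atoms at the transition state.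

Now the forecast. The forecaster reasoned that the ether carbon-oxygen bond to be cleaved is strong and unactivated. It thought that O9 would be a weak nucleophile toward a secondary carbon. It also expected a cost from giving up the carbonyl double bond and the amino group's conjugation with it. The forecaster argued that a four-membered arrangement should give poor overlap for both new bonds. From all this it expected the barrier to be very high. The forecaster assumed that the product would lie well above the reactants, so it expected a late transition state. On the two new bonds, the forecaster judged that O2 should be the better nucleophile and C6 the more electrophilic centre. It therefore guessed a shorter distance for the bond from the ether oxygen to the carbonyl carbon than for the bond from the carbonyl oxygen to the secondary carbon.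

Bond orders (Wiberg, IAO basis) and IAO charges are ours, at B3LYP-D3(BJ)/def2-SVP on the geometries of the RGD1 data set. The saddle point and the energies are that set's own: electronic energies at B3LYP-D3/TZVP in the gas phase, each side as the set optimised it, each molecule on its own. The set assigned the saddle point to this reaction with a trained classifier, and it reports no path followed from it at a DFT level.

Geometry before energies. The optimised saddle point has O2-C6 at 1.55 Å at the transition state. On that distance: the forecast of 1.80 Å for O2-C6 is 0.25 Å longer than the calculated value. The other new bond comes next, and the same structure shows C1-O9 at 2.39 Å. The forecast of 2.05 Å for C1-O9 is 0.34 Å shorter than the calculated value. The breaking bond completes the ring, with C1-O2 at 2.22 Å.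

The bond orders belong beside these lengths. At the carbonyl carbon I note an O2-C6 bond order of 0.69 and a C6-O9 bond order of 1.30. Around C1 the analysis gives a C1-O9 bond order of 0.27 and a C1-O2 bond order of 0.25.

How far has each bond come? For the two new bonds: O2-C6 stands at 75% of its change in bond order, and C1-O9 stands at 30% of its change in bond order. For the breaking one: C1-O2 stands at 73% of its change in bond order. At the transition state, C1-O9 is less advanced than O2-C6. On average the three forming and breaking bonds stand at 59% of their change in bond order at the transition state. As for where the saddle point sits between the two sides, the blind forecast that the transition state would be late does not hold: the transition state is central.

Energies to finish. Between reactants and product the calculation finds a 4.8 kcal/mol reaction energy. For the way back there is a 61.8 kcal/mol reverse barrier above the product. In the forward direction the data set has a barrier above the separate reactants that comes to 66.5 kcal/mol. Set against that number, the blind forecast of 55.0 kcal/mol for the barrier lies 11.5 kcal/mol under the calculated value.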